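Let us begin with what the forecaster had on the board: the structures, the bonds that change, the level and the medium, and no number of the calculation. We write the step out: `[cH:6]1[cH:8][c:3](OCc2oc3c(CCN(C(=O)c4ccc(F)cc4)C3)n2)c(F)cc1.F[C:9](F)F>>FC1C=C[CH:6][C@@H:8]([C:9](F)(F)F)[C:3]=1OCc1oc2CN(CCc2n1)C(c1ccc(cc1)F)=O`

The drawing shows an addition of a small carbon radical to a carbon of a six-membered aromatic ring.

We read the drawing slowly. C9 is the carbon of the trifluoromethyl radical. C8 is a ring carbon bearing hydrogen, and it sits next to C3, which carries the ether oxygen. The other neighbour of C3 carries a fluorine. C8-C9 forms, and in the product C8 bears both hydrogen and the trifluoromethyl group. The ring bonds C3-C8 and C8-C6 are each drawn single in the product.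

Now the forecaster's thinking. The forecaster pictured the trifluoromethyl radical as strongly electrophilic and very reactive. It reasoned that the ether oxygen on C3 should donate into the ring and lower the barrier relative to plain benzene. The forecaster judged that the ring fluorine should matter little at its distance from C8. It expected attraction between the radical and the large substrate to help in the gas phase. It also assumed that disrupting the aromatic ring should keep the barrier from vanishing. The forecaster expected the new carbon-carbon bond to release much energy, and it concluded that the transition state should be early. It pictured little ring distortion there, and it expected C8-C9 to stay long at that point.

Now we turn to the calculation. Numbers mean gas-phase electronic energy, counted from the separated molecules. Both geometries and energies come from the neural network potential OrbMol v2.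

Let us take the height of the step. The calculation gives this addition a 2.4 kcal/mol barrier. The blind guess of 3.0 kcal/mol for the barrier proved 0.6 kcal/mol too high. The barrier belongs to one initial conformer.

Then the energy of the whole step. Here we write down a reaction energy that comes to -23.6 kcal/mol between the separated, relaxed molecules of the two sides.

Now the geometry, beginning with the ring. The optimised structures have C3-C8 of length 1.39 Å in the path's first minimum and a C8-C6 distance of 1.39 Å at the start of the path. Next to them on the board go a C3-C8 distance of 1.41 Å at the saddle point and a C8-C6 distance of 1.42 Å at the saddle. Then come a C3-C8 distance of 1.50 Å at the path's end, a C8-C6 distance of 1.50 Å at the end of the path and a C8-C9 distance of 1.53 Å at the end of the path.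

That leaves the new bond at the transition state. The computed structure shows C8-C9 at 2.20 Å in the transition structure. The guess of 2.33 Å for C8-C9 ended up 0.13 Å too long. The potential imitates ωB97M-V with def2-TZVPD. To agree with DFT on similar steps, the energy of the separated reactants was raised by four tenths of a kcal/mol.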